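`CO[CH2:1][C@@H:3](C)[O:9][CH:6]=[O:8]>>CO/[CH:1]=[CH:3]\C.[O:9]=[CH:6][OH:8]`

`CC(C)[CH2:1][C@@H:3](C)[O:9][CH:6]=[O:8]>>CC(C)/[CH:1]=[CH:3]\C.[O:9]=[CH:6][OH:8]`

The pair shown is made of two reactions of a single class: each time, from left to right as drawn, an ester pyrolysis (syn elimination of an acid from a carboxylic or carbonic ester).

Same in both reactions: one formate ester on the left-hand side, and two molecules on the right-hand side, an alkene and formic acid. The bond changes are the same as well. New on the right-hand side: H1-O8 forms. Gone from it: H1-C1 breaks, and C3-O9 breaks, which cuts the ester in two. C1-C3 rises to a double bond, O9-C6 rises to a double bond, and C6-O8 drops to a single bond. What differs is the group on C3: methoxymethyl in the methoxymethyl member, isobutyl in the isobutyl member. Its methylene carbon is C1, an atom whose bonds change. The part that differs hangs on C1: a methoxy group, through its oxygen, in the methoxymethyl member, and an isopropyl group in the isobutyl member. On the right-hand side it still sits on C1, now an alkene carbon bonded to C3.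

The four numbers rest on the structures optimised in the gas phase; one definition serves both members: right-hand side less left-hand side, taken between the separate, relaxed molecules of the two sides; reaction energies are ranked with their signs, the more negative being the lower, and not ranked at 1.0 kcal/mol or less apart; neither the kind of energy nor the level changes: each number is an electronic reaction energy at B3LYP-D3(BJ)/def2-SVP.

In the gas phase the reaction energy of the methoxymethyl member is 18.1 kcal/mol and that of the isobutyl member 22.4 kcal/mol; the methoxymethyl member's reaction energy is the lower of the two, by 4.3 kcal/mol.

In a conductor-like polarizable continuum model of acetonitrile the methoxymethyl member shows a reaction energy of 15.2 kcal/mol, the isobutyl member one of 19.5 kcal/mol, so that the methoxymethyl member lies 4.3 kcal/mol lower.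

On paper, the isobutyl member's reaction forwards and the methoxymethyl member's backwards add up to an exchange, whose energy is the isobutyl member's reaction energy less the methoxymethyl member's.

The step from the gas phase to the conductor-like model of acetonitrile changes the reaction energy of the methoxymethyl member by -2.9 kcal/mol and that of the isobutyl member by -2.9 kcal/mol; the difference is +4.3 kcal/mol both times: unchanged to the tenth.

Within the class (204 counted pairs from 220 reactions), this change of medium shifts a reaction energy by 2.9 kcal/mol and the difference within a pair by 0.4 kcal/mol, median sizes; in eight pairs out of ten the difference changes by at most 0.7 kcal/mol; ranking is possible in the gas phase for 128 pairs: in the conductor-like model of acetonitrile the ranking comes out the same in 115, opposite in none, too close to call in 13; this pair is one of the pairs counted for the class.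

Given a further pair from this class, take the difference in the conductor-like model of acetonitrile to be its value in the gas phase: within 0.7 kcal/mol of that value eight times out of ten; the ranking is kept in 115 of 128 ranked pairs; single reaction energies are shifted at least twice as much, 2.9 kcal/mol against 0.4 kcal/mol in the median; the counts compare one setting with the other and give no verdict on the continuum model.

The rule holds exactly here: the difference is the same to the tenth at both settings; and the methoxymethyl member keeps the lower reaction energy from the gas phase to the conductor-like model of acetonitrile.

How often such an estimate holds was counted on some computed cases of the class; for further cases it may hold less often.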